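The reaction as drawn is `N#Cc1cc[c:2]([S@+:1]([CH2-:7])[CH2:5][CH3:6])cc1>>N#Cc1cc[c:2]([S:1][CH3:7])cc1.[CH2:5]=[CH2:6]`. The sulfur atom S1 bears a formal positive charge and three groups bonded through carbon: the six-membered aromatic ring through C2, an ethyl group through C5, and the methylene carbon C7, which bears a formal negative charge. The ring carries a cyano group para to C2. C5 is the methylene carbon of the ethyl group and is bonded to S1; C6 is the methyl end of that group and holds H6. The chain of heavy atoms runs C7, S1, C5, C6. In the products, the former H6 is bonded to C7, and S1 keeps C2 and C7, which gives the sulfide `[CH3:7][S:1][c:2]1ccc(C#N)cc1`; C5 and C6 leave as the alkene `[CH2:5]=[CH2:6]`. Comparing the two sides, the H6-C7 bond forms, H6-C6 breaks and C5-S1 breaks. C6-C5 rises to a double bond. The formal charges on S1 and C7 are absent from the products as drawn.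

The step drawn here, read from left to right, is an alpha',beta elimination of a free sulfonium ylide over five centres, the ylide carbon taking the beta hydrogen, giving an alkene and a sulfide.

Tracing this step means following three bonds by their atoms: H6-C7, H6-C6 and C5-S1. The bond orders are of Wiberg's kind, in the IAO basis. What follows is electronic energy at B3LYP-D3(BJ)/def2-SVP in the gas phase, with each barrier counted from the minimum at the reactant end of the path, wherever nothing else is named. The atoms to look at are H6, with its distances to C7 and C6, and C5, with its distance to S1. 25% of the way along the stretch of the path in which the bonds change, the electronic energy at B3LYP-D3(BJ)/def2-SVP in the gas phase lies 7.3 kcal/mol above the minimum at the reactant end of the path; H6-C7 measures 2.29 Å (bond order 0.06), H6-C6 measures 1.11 Å (0.90), C5-S1 measures 2.00 Å (0.68).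

Do H6-C6 and H6-C7 change one after the other or together? Along the path H6-C6 and H6-C7 change together. Where on this stretch does the transition state lie? 57% of the stretch of the path in which the bonds change lies before the transition state. The climb to it comes out as a 12.3 kcal/mol barrier above the minimum at the reactant end of the path, in electronic energy at B3LYP-D3(BJ)/def2-SVP in the gas phase. Beside it stands a 20.6 kcal/mol barrier above the minimum at the reactant end of the path, in electronic energy at ωB97M-V/def2-TZVP//B3LYP-D3(BJ)/def2-SVP in the gas phase.

Which has come further at the transition state, C5-S1 or H6-C7? At the transition state, C5-S1 is further along than H6-C7. How far have the three forming and breaking bonds come on average at the transition state? Early or late is judged here by the bond orders: on average the three forming and breaking bonds have come 34% of their way at the transition state (early under 40%, late over 60%), which makes it early; the place on the way, in per cent of the stretch, is a second measure. At the transition state itself, the atoms to look at are again H6, C6, C7, C5 and S1. 57% of the way along the stretch of the path in which the bonds change, the electronic energy at B3LYP-D3(BJ)/def2-SVP in the gas phase lies 12.3 kcal/mol above the minimum at the reactant end of the path; H6-C7 measures 1.75 Å (bond order 0.25), H6-C6 measures 1.21 Å (0.70), C5-S1 measures 2.30 Å (0.44).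

From the point at 57% of that stretch the energy has 47.8 kcal/mol yet to fall to the minimum at the product end of the path. The calculation gives a reaction energy that comes to -35.5 kcal/mol between the minima at the two ends of the path, in electronic energy at B3LYP-D3(BJ)/def2-SVP in the gas phase.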